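`COC(=O)[C:1]#[N+:5][N-:4]C.c1coc([C:9]#[N:2])n1`

Let us start at the board with the two bonds that have to be made, C1-N2 and N4-C9, and with no bond that has to break outright, in the step we draw as `COC(=O)[C:1]#[N+:5][N-:4]C.c1coc([C:9]#[N:2])n1>>COC(=O)[c:1]1[n:5][n:4](C)[c:9](-c2ncco2)[n:2]1`.

As drawn, from left to right, this step is a 1,3-dipolar cycloaddition of a nitrile imine to a nitrile.

Partner A is `C[N-:4][N+:5]#[C:1]C(=O)OC`, which bears C1, N4 and N5, and partner B is `[N:2]#[C:9]c1ncco1`, which bears N2 and C9.

Let us read the substituents off the drawing. On partner A, the ester group stands on C1 and a methyl group on N4, with N5 between those two atoms. On partner B, C9 is joined to a five-membered ring that holds one oxygen and one nitrogen. The atoms C1, N5, N4, C9 and N2 make up the new ring of the product. C1-N5 and N2-C9 are drawn as triple bonds in the partners, and the ring carries them on in the product.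

So the questions for the board are these. How long are the new contacts at the saddle point? How far has each bond come there, and where does that point lie between the two ends of the path?

The optimised structure has lengths of 2.25 Å for C1-N2 and 2.25 Å for N4-C9 at the transition state. For the progress of each bond we need a measure: by bond order is meant the Wiberg bond order in the IAO basis, by charge the IAO charge, at B3LYP-D3(BJ)/def2-SVP. On that measure, the two forming bonds have made 16% of their change in bond order on average at the transition state, and N4-C9 and C1-N2 are about equally far along at the transition state. We can now place the saddle point on the path: the transition state is early, and the path has a single stage.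

What about the bonds already present in the partners? Here we write down C1-N5 with a bond order of 2.02 at the transition state, N2-C9 with a bond order of 2.60 and N5-N4 with a bond order of 1.51. For comparison, the finished ring has C1-N2 at 1.36 Å at the product end of the path and N4-C9 at 1.37 Å.

Which partner gives electrons as the two approach? In the calculation, partner A has given up 0.09 e of charge at the transition state, and partner B has taken up 0.09 e of charge at the transition state.

Now we turn to energies, and energies are given in electronic energy at ωB97M-V/def2-TZVP//B3LYP-D3(BJ)/def2-SVP in the gas phase, unless something else is named, and a barrier is counted from the separated molecules. How high is the climb? The computed answer is a 7.6 kcal/mol barrier in electronic energy above the separated molecules at ωB97M-V/def2-TZVP//B3LYP-D3(BJ)/def2-SVP in the gas phase.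

What does it cost to bend each partner into shape, and what comes back once they meet? For the bending, the electronic distortion energy of partner B at B3LYP-D3(BJ)/def2-SVP in the gas phase, 4.9 kcal/mol, is smaller than that of partner A, 11.2 kcal/mol. Setting the contact beside it, the 11.2 kcal/mol of electronic energy to distort partner A, the 4.9 kcal/mol of electronic energy to distort partner B and the electronic interaction energy of -13.4 kcal/mol between them add up to the barrier of 2.7 kcal/mol in electronic energy above the separated molecules at B3LYP-D3(BJ)/def2-SVP in the gas phase.

Where does the step end? Our last entry on the board is a reaction energy of -91.5 kcal/mol in electronic energy between the separate, relaxed molecules of the two sides at ωB97M-V/def2-TZVP//B3LYP-D3(BJ)/def2-SVP in the gas phase.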